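`FC(F)(F)[C:5]#[N+:4][O-:2].O=C1CCC[CH:1]=[C:7]1F>>O=C1CCC[C@H:1]2[C:5](C(F)(F)F)=[N:4][O:2][C@@:7]12F`

Of the two new bonds, the one from the nitrile oxide carbon to the ring carbon bearing hydrogen and the one from the oxide oxygen to the ring carbon bearing fluorine, which has come furthest at the transition state?

As drawn, a nitrile oxide with a trifluoromethyl group meets the alkene of a cyclohexenone that has a fluorine next to its carbonyl group. C5-C1 forms and O2-C7 forms, and a ring of five atoms closes onto the six-membered ring.

For the starting point of the path, the reactant end of the path is one complex in which the two partners lie side by side.

The Wiberg bond orders (IAO basis, at B3LYP-D3(BJ)/def2-SVP) of the bonds that change, each at the reactant end of the path, at the transition state and at the product end: C5-C1 0.00, 0.32, 0.98; O2-C7 0.00, 0.14, 0.94; C5-N4 2.27, 2.06, 1.84; C1-C7 1.77, 1.52, 0.96; O2-N4 1.53, 1.47, 1.03.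

C5 is the nitrile oxide carbon that holds the trifluoromethyl group, and C1 is the alkene carbon with a hydrogen, next to a ring methylene. C7 is the alkene carbon with the fluorine, next to the carbonyl group, and O2 is the terminal oxide oxygen. In the calculation, at the transition state C5-C1, which forms, has gone through 32% of its change in bond order, the most among the bonds that form or break, and O2-C7, which forms, through 15%, the least.

A synchronicity of 1 would mean that the bonds that form or break (C5-C1 and O2-C7) have all gone through the same share of their change in bond order at the transition state; it is 0.63, and the bonds that only change their order are not counted in it.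

In e, and once more in the order reactant end of the path, transition state, product end, the labelled atoms bear these IAO charges, at B3LYP-D3(BJ)/def2-SVP: C5 -0.08, -0.05, 0.06; N4 0.36, 0.24, -0.04; O2 -0.29, -0.28, -0.26; C1 -0.17, -0.17, -0.16; C7 0.22, 0.26, 0.42.

N4 is the central atom of the nitrile oxide, drawn with a formal positive charge between C5 and O2. By the computed charges, on the way to the transition state N4 has become more negative by 0.12 e: the largest such shift among the labelled atoms.

Of the whole shift in charge on the labelled atoms the larger part lies after the transition state.

Reactant end of the path, transition state, product end: in that order, the sum of the Wiberg orders of the changing bonds that end at one atom: N4 (C5-N4 and O2-N4): 3.80, 3.53, 2.87, the transition state's neither the lowest nor the highest of the three by as much as 0.10.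

For this ring closure between the nitrile oxide and the fluorinated alkene, the calculation gives a barrier of 13.0 kcal/mol in electronic energy above the separated molecules at ωB97M-V/def2-TZVP//B3LYP-D3(BJ)/def2-SVP in the gas phase.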